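Notes to self on this one. Bonds to make and break in `CC(=O)OC[C:6](=O)[O:7]/[CH:8]=[CH:5]\[CH:2]=[N:3]\C>>CC(=O)OC[C:6](=O)[N:3](C)/[CH:2]=[CH:5]\[CH:8]=[O:7]`: N3-C6 forms and O7-C6 breaks. As drawn, from left to right, this step is a 1,5-shift of an acyl group from oxygen to nitrogen. The reactant is an enol ester at one end and an imine at the other. C6 is the ester carbonyl carbon: it bears its carbonyl oxygen, O7, and a methylene group that carries an acetoxy group. O7 sits on C8, C8 is doubly bonded to C5, C5 is singly bonded to C2, and C2 is doubly bonded to N3, which carries a methyl group. Each of C8, C5 and C2 bears one hydrogen. In the product, N3-C6 is the new bond: N3 bears the methyl group, C6 and C2, and C6 is now an amide carbonyl carbon. C2-C5 rises to a double bond and N3-C2 drops to a single bond. C5-C8 drops to a single bond and C8-O7 rises to a double bond, which leaves C8 as an aldehyde carbon with O7 as its carbonyl oxygen. The geometries come from B3LYP-D3(BJ)/def2-SVP; the barriers, electronic energies in the gas phase, count from the reactant at its lowest located minimum. This step's barrier is 15.0 kcal/mol at M06-2X/def2-TZVP and 14.1 kcal/mol at ωB97M-V/def2-TZVP: it moves by -0.9 kcal/mol. Eight of ten of the 146 steps of its class computed alike show a move between -1.8 kcal/mol and -0.5 kcal/mol, with a median of -0.9 kcal/mol: this step lies inside that span. What carries over to a next step computed alike is the barrier at M06-2X/def2-TZVP plus the class's median, with an allowance of 0.9 kcal/mol, as an estimate of the barrier at ωB97M-V/def2-TZVP: it held in eight of ten or more of these steps. If nothing is added, this step's barrier at M06-2X/def2-TZVP is 0.9 kcal/mol off the one at ωB97M-V/def2-TZVP; the class's median added gives a sum of 14.1 kcal/mol, 0.0 kcal/mol away: within the allowance. This step is one of the 146 steps counted.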